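`[N-:1]=[N+:6]=[O:9].C[C:5]#[C:4]c1ccc(Cl)cc1`

Can you find the bonds O9-C4 and N1-C5, the two that have to be made, and any that has to be broken, in `[N-:1]=[N+:6]=[O:9].C[C:5]#[C:4]c1ccc(Cl)cc1>>C[c:5]1[n:1][n:6][o:9][c:4]1-c1ccc(Cl)cc1`? As drawn, from left to right, this step is a 1,3-dipolar cycloaddition of nitrous oxide to an alkyne.

What is the left-hand molecule? You have a chain of three atoms, N1, N6 and O9, with N6 in the middle. N1 carries a formal negative charge, N6 a formal positive one, and O9 none; N6 is drawn double to each neighbour. And its partner? An alkyne, with C4 and C5 as its two triple-bonded carbons. C5 bears a methyl group; C4 bears a phenyl ring with a chlorine para to the alkyne. Now join the ends of the chain to the alkyne: O9 bonds to C4, and N1 bonds to C5. What do you get? A five-membered ring with the atoms C4, C5, N1, N6 and O9 in that order. What about breaking? The drawing shows no atom leaving its partner. In the product, C4-C5 is no longer a triple bond, O9-N6 and N6-N1 are ring bonds, and N6 bears no formal charge.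

The barriers told here are electronic energies, all at B3LYP-D3(BJ)/def2-SVP; each barrier stands above the separated molecules; the geometries are those optimised in the gas phase, and a solvent model enters by single-point energies on them. For this step the calculation gives a barrier of 24.6 kcal/mol in the gas phase and of 26.4 kcal/mol in a conductor-like polarizable continuum model of acetonitrile; that makes a shift of +1.8 kcal/mol. Across the 99 steps counted in this class, the shifts centre on a median of +1.7 kcal/mol, with eight of ten inside +1.3 kcal/mol to +2.3 kcal/mol; this step belongs to those counted and lies within that span. Turning to a further step of this class, to get the barrier in the conductor-like model of acetonitrile, add 1.7 kcal/mol to the one in the gas phase, the margin being 0.6 kcal/mol, the farthest that the span runs from its median; such a margin leaves the continuum model's own error aside. For the step at hand, 24.6 kcal/mol plus 1.7 kcal/mol gives 26.3 kcal/mol; the barrier computed in the conductor-like model of acetonitrile is 26.4 kcal/mol; the two lie 0.1 kcal/mol apart, inside the margin; with nothing added the gap would be 1.8 kcal/mol.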